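Two bonds have to be made in `CC(=O)/[CH:1]=[N+:2](/C)[O-:8].C[C:7](C(=O)C(F)(F)F)=[CH2:5]>>CC(=O)[C@@H:1]1[N:2](C)[O:8][C@:7](C)(C(=O)C(F)(F)F)[CH2:5]1`: C1-C5 and O8-C7. No bond is lost outright in the drawing. C1-N2 drops to a single bond, and C5-C7 drops to a single bond. N2-O8 is drawn as a single bond on both sides of the arrow, and its formal charges are gone on the right.

The step drawn here, read from left to right, is a 1,3-dipolar cycloaddition of a nitrone to an alkene.

On the left, C1 carries a hydrogen and an acetyl group and is doubly bonded to N2. N2 bears a methyl group and the formal positive charge, and O8, bonded to N2, bears the formal negative charge. In the second molecule, C5 is a methylene end doubly bonded to C7, and C7 bears a methyl group and the trifluoroacetyl group. The new connections are fixed by the drawing: the methylene end C5 is joined to C1, and the substituted carbon C7 is joined to O8. On the right, C1, N2, O8, C7 and C5 make up a ring of five atoms, with C1 and C7 as stereocentres.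

The drawing leaves open how these changes are spaced along the reaction path, and the discussion here stays with what the computed path shows. In the calculation, the reacting atoms at the transition state form a ring of five atoms, in the exo arrangement, with the trifluoroacetyl group as reference. The bond orders are of Wiberg's kind, in the IAO basis. For the energies, unless something else is named, an energy here is an electronic energy at B3LYP-D3(BJ)/def2-SVP in the gas phase and a barrier is counted from the complex of the two partners.

Where on the path does the transition state lie? The transition state is reached at 43% of the stretch of the path in which the bonds change. The atoms to look at there are C1, C5, O8 and C7. At 43% of the stretch of the path in which the bonds change, the electronic energy at B3LYP-D3(BJ)/def2-SVP in the gas phase is 15.0 kcal/mol above the complex of the two partners, with C1-C5 at 2.01 Å (bond order 0.49), O8-C7 at 2.33 Å (0.24). The calculation gives a barrier of 15.0 kcal/mol above the complex of the two partners, in electronic energy at B3LYP-D3(BJ)/def2-SVP in the gas phase, set beside a barrier of 17.9 kcal/mol above the complex of the two partners, in electronic energy at ωB97M-V/def2-TZVP//B3LYP-D3(BJ)/def2-SVP in the gas phase.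

How far have the two forming bonds come at that point? The two forming bonds have made 38% of their change in bond order at the transition state, on average: by that measure (under 40% early, over 60% late) it is early; where it lies on the way, in per cent of the stretch, is another measure.

Do C1-C5 and O8-C7 change together, or one after the other? Along the path C1-C5 changes before O8-C7. In terms of the path, C1-C5 reaches half of its change at 43% of the stretch of the path in which the bonds change, and O8-C7 reaches half of its change at 67% of that stretch.

C1-C5 and O8-C7 are again the bonds to look at. At 98% of the stretch of the path in which the bonds change, the electronic energy at B3LYP-D3(BJ)/def2-SVP in the gas phase is 6.6 kcal/mol below the complex of the two partners, with C1-C5 at 1.57 Å (bond order 0.94), O8-C7 at 1.61 Å (0.81). At 98% of that stretch the path is not yet at its end: the energy there lies 6.1 kcal/mol above the minimum at the product end of the path. For the step as drawn, the calculation arrives at a reaction energy that comes to -12.7 kcal/mol between the minima at the two ends of the path, in electronic energy at B3LYP-D3(BJ)/def2-SVP in the gas phase. With the geometries unchanged, a better level, ωB97M-V/def2-TZVP, gives this step a reaction energy of -22.3 kcal/mol.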